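Bonds to track in `n1[c:3]([Cl:7])c(ccc1)[C@@H](c1sccc1)OCC#Cc1ccccc1N.n1[n-:8]ccc1>>n1[n:8](ccc1)-[c:3]1ncccc1[C@@H](c1sccc1)OCC#Cc1c(cccc1)N.[Cl-:7]`: C3-N8 forms and C3-Cl7 breaks. As drawn, the step is an attack of an anionic nucleophile on a halogen-bearing aromatic carbon. The charges and the Wiberg bond orders are from GFN2-xTB.

Reading the drawing. The halogen-bearing ring of the substrate is a six-membered pyridine ring. C3 carries Cl7 and is bonded to the ring nitrogen and to a ring carbon with a substituent. That substituent is a stereocentre carbon bearing a thiophene ring, a hydrogen and an ether oxygen, and from that oxygen a chain runs through a methylene and an alkyne to an aminophenyl ring. The amino group and the alkyne stay unchanged in the drawn product. The pyrazolide is a five-membered ring with two adjacent nitrogens, and N8 is drawn with the negative charge. In the product N8 is bonded to C3, the pyrazole ring sits on the pyridine ring, and Cl7 is a chloride anion.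

Open questions for this step: how long are C3-N8 and C3-Cl7 at the saddle point? What bond orders do they have there? Which partner gives up charge? How high does the barrier lie, and where does the step end?

Reference lengths, for my later self: the computation returns a C3-Cl7 distance of 1.74 Å at the reactant end of the path and C3-N8 measuring 1.43 Å at the path's product end. The computed saddle point has lengths of 1.93 Å for C3-N8 and 1.81 Å for C3-Cl7 at the transition state. For the bond orders I note C3-N8 with a bond order of 0.42 and C3-Cl7 with a bond order of 0.87. On the charge question, the pyrazolide has given up charge at the transition state, and the substrate has taken up charge at the transition state.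

Now the energies. The measure is gas-phase free energy (1 atm, 298 K, low modes after Grimme), from the complex of both partners, where nothing else is named. The source of both energies and geometries is OrbMol v2, which is a neural network potential. The calculation gives the step a 15.7 kcal/mol barrier. As for the close of the step, the computed figure is a -31.4 kcal/mol reaction energy, between the two end minima, with the products together as one complex. The path began from a single initial conformer. The potential imitates ωB97M-V/def2-TZVPD. A correction fitted to DFT on steps of this kind lowered the energy of the saddle point by three tenths of a kcal/mol.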